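`COC(=O)[N:6]=[N+:2]=[N-:1].CC[CH:4]=[C:8](C)C`

The question is how high the barrier is for the addition of one azide across four alkenes that differ in the group on C4, and which other quantity changes from member to member along with it.

Every member starts from the same azide, `COC(=O)[N:6]=[N+:2]=[N-:1]`, whose N6 carries the ester group and whose terminal atom is N1. Its partner is a trisubstituted alkene in which C8 bears two methyl groups and C4 bears one hydrogen and the group that varies. The ethyl member shows the reaction as drawn: `COC(=O)[N:6]=[N+:2]=[N-:1].CC[CH:4]=[C:8](C)C>>CC[C@@H:4]1[N:1]=[N:2][N:6](C(=O)OC)[C:8]1(C)C`. Two bonds form, N6-C8 and N1-C4, and the reacting atoms make a ring of five atoms at the transition state. C8-C4 drops to a single bond, and N6-N2 drops to a single bond as well.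

The four alkenes are `CC[CH:4]=[C:8](C)C` for ethyl, `COC[CH:4]=[C:8](C)C` for methoxymethyl, `COC(=O)O[CH:4]=[C:8](C)C` for methoxycarbonyloxy and `C[C:8](C)=[CH:4]C(=O)C(F)(F)F` for trifluoroacetyl. Read by the atom joined to C4, they fall into three kinds. In the ethyl and methoxymethyl members that atom is the carbon of a methylene group, and in the methoxymethyl member an oxygen stands next to this carbon. In the methoxycarbonyloxy member an oxygen sits directly on C4, and this oxygen carries a carbonyl group in turn. In the trifluoroacetyl member a carbonyl carbon sits on C4, with a trifluoromethyl group beyond it. The transition state of this member is s-cis, its carbonyl oxygen lying on the same side of the bond to C4 as the double bond C8-C4.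

The forecaster reasoned that the ester on nitrogen would make the azide electron-poor and that the group on C4 should settle the ranking through the alkene's frontier orbitals. The forecaster expected that the trifluoroacetyl group would pull the alkene's empty orbital far down and that charge transfer would give this member the lowest barrier. The forecaster argued that the oxygen on C4 of the methoxycarbonyloxy member would donate into the double bond and would raise the alkene's filled orbital. Its barrier should then sit below those of the ethyl and methoxymethyl members. Ethyl should leave an ordinary alkene as the baseline. The forecaster thought that the oxygen of methoxymethyl would withdraw density inductively and that this member would have the highest barrier of the four.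

Now to the barriers. Energies are given in electronic energy at ωB97M-V/def2-TZVP//B3LYP-D3(BJ)/def2-SVP in the gas phase and a barrier is counted from the separated molecules, unless something else is named. The blind forecast that the barriers would rise in the order the trifluoroacetyl member, the methoxycarbonyloxy member, the ethyl member and the methoxymethyl member does not hold: in rising order of the barrier in electronic energy above the separated molecules at ωB97M-V/def2-TZVP//B3LYP-D3(BJ)/def2-SVP in the gas phase: the methoxymethyl member, 19.1 kcal/mol, and the trifluoroacetyl member, 19.3 kcal/mol, and the ethyl member, 19.5 kcal/mol, about the same; the methoxycarbonyloxy member, 22.1 kcal/mol. These barriers span a range of 3.0 kcal/mol between the lowest and the highest value of the barrier in electronic energy above the separated molecules at ωB97M-V/def2-TZVP//B3LYP-D3(BJ)/def2-SVP in the gas phase in the series.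

Does the reaction energy change from member to member along with the barrier? In the calculation, in rising order of the reaction energy in electronic energy between the separate, relaxed molecules of the two sides at ωB97M-V/def2-TZVP//B3LYP-D3(BJ)/def2-SVP in the gas phase: the ethyl member, -34.2 kcal/mol, and the methoxymethyl member, -33.4 kcal/mol, about the same; the methoxycarbonyloxy member, -32.0 kcal/mol; the trifluoroacetyl member, -23.8 kcal/mol.

Next come the transition states themselves. For these structures, charges are IAO charges and bond orders are Wiberg bond orders in the IAO basis, at B3LYP-D3(BJ)/def2-SVP. The transition state is early in all four members. How far apart do N6 and C8 stand in each member? In rising order of the length of N6-C8 at the transition state: the trifluoroacetyl member, 2.07 Å; the methoxycarbonyloxy member, 2.21 Å; the ethyl member, 2.26 Å, and the methoxymethyl member, 2.26 Å, about the same. Bond orders give a second view of the same contact. In rising order of the share of its change in bond order that N6-C8 has made at the transition state: the ethyl member, 25%, and the methoxymethyl member, 25%, and the methoxycarbonyloxy member, 28%, about the same; the trifluoroacetyl member, 38%.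

Turning to the other new bond, N1-C4 stands at 35% of its change in bond order at the transition state of the ethyl member, and N1-C4 stands at 35% of its change in bond order at the transition state of the methoxymethyl member. Beside these, N1-C4 stands at 37% of its change in bond order at the transition state of the methoxycarbonyloxy member, and N1-C4 stands at 33% of its change in bond order at the transition state of the trifluoroacetyl member. Setting both new bonds of the trifluoroacetyl member side by side, N6-C8 and N1-C4 are about equally far along at the transition state of the trifluoroacetyl member.

The charges come at the end, atom by atom, with the members as the contrast. What charge does the carbon with the varied group carry? In rising order of the charge on C4 at the transition state: the trifluoroacetyl member, -0.24 e; the methoxymethyl member, -0.18 e; the ethyl member, -0.14 e; the methoxycarbonyloxy member, 0.02 e. On its neighbour, the calculation finds C8 with a charge of 0.10 e at the transition state of the ethyl member and C8 with a charge of 0.12 e at the transition state of the methoxymethyl member. Beside them stand C8 with a charge of 0.09 e at the transition state of the methoxycarbonyloxy member and C8 with a charge of 0.16 e at the transition state of the trifluoroacetyl member. The two azide atoms that take up the new bonds complete the set. In rising order of the charge on N6 at the transition state: the ethyl member, -0.25 e, and the methoxycarbonyloxy member, -0.24 e, and the methoxymethyl member, -0.24 e, about the same; the trifluoroacetyl member, -0.21 e. In rising order of the charge on N1 at the transition state: the ethyl member, -0.13 e, and the methoxycarbonyloxy member, -0.13 e, and the methoxymethyl member, -0.12 e, about the same; the trifluoroacetyl member, -0.09 e.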